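Let us start with what is on the board: `COC(=O)[N-:6][N+:1](C)=[CH2:3]` and `N#CC[C:7]#[CH:2]`. In the dipole, C3 is a bare methylene end, bonded to N1. N1 carries a methyl group and a formal positive charge. Its neighbour N6 carries the ester group and a formal negative charge. In the alkyne, C2 is the terminal carbon and bears only hydrogen, while C7 bears the cyanomethyl group. One saturated carbon stands between the cyano group and the triple bond.

Now the fork. Each alkyne carbon can go to either end of the dipole, and we name the two paths by where the substituted carbon ends up. The substituted carbon at nitrogen path is `COC(=O)[N-:6][N+:1](C)=[CH2:3].N#CC[C:7]#[CH:2]>>COC(=O)[N:6]1[N:1](C)[CH2:3][CH:2]=[C:7]1CC#N`: C3-C2 forms and N6-C7 forms. The substituted carbon at carbon path is `COC(=O)[N-:6][N+:1](C)=[CH2:3].N#CC[C:7]#[CH:2]>>COC(=O)[N:6]1[N:1](C)[CH2:3][C:7](CC#N)=[CH:2]1`: C3-C7 forms and N6-C2 forms. Either way the drawn product holds a five-membered ring. On both paths C3-N1 drops to a single bond and C2-C7 drops to a double bond.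

What would a forecaster make of this drawing with no calculation at hand? The forecaster reasoned that the cyano group would make the alkyne somewhat poorer in electrons by induction. It expected the filled orbital of the dipole to meet the empty orbital of the alkyne. The forecaster argued that the ester group would share the negative charge of N6 and lower its coefficient. That led the forecaster to mistake C3 for the nucleophilic end of the dipole, which in an azomethine imine like this one is the end nitrogen, N6. On the alkyne, C2 should carry the larger coefficient of the empty orbital. From its mistaken premise about C3, the forecaster reasoned that large would match large, with C3 going onto C2 and N6 onto C7. It thought that the cyanomethyl group on C7 would also sit better at the nitrogen end, where the new bond should be less developed. The forecaster expected that the substituted carbon at nitrogen path would have the lower barrier.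

The setting, unless another is named: electronic energy, ωB97M-V/def2-TZVP//B3LYP-D3(BJ)/def2-SVP, the gas phase, with a barrier measured from the separated molecules. The blind forecast that the substituted carbon at nitrogen path would have the lower barrier does not hold: the barrier in electronic energy above the separated molecules at ωB97M-V/def2-TZVP//B3LYP-D3(BJ)/def2-SVP in the gas phase on the substituted carbon at carbon path, 4.8 kcal/mol, and that on the substituted carbon at nitrogen path, 5.1 kcal/mol, are about the same.

Let us walk each path to its transition state and look at the structures behind those two barriers. We need one note on terms for what comes: by bond order is meant the Wiberg bond order in the IAO basis, by charge the IAO charge, at B3LYP-D3(BJ)/def2-SVP. Along the substituted carbon at nitrogen path, the optimised structure has C3-C2 at 2.27 Å and N6-C7 at 2.31 Å at the transition state of the substituted carbon at nitrogen path. The other path brings C3-C7 at 2.35 Å and N6-C2 at 2.19 Å at the transition state of the substituted carbon at carbon path. At the transition state of the substituted carbon at carbon path, C3-C7 and N6-C2 are about equally far along. Looking at both structures on the board, the transition state is early in both paths.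

With the geometries in front of us, we come back to the gap between the two barriers. The barrier in electronic energy above the separated molecules at ωB97M-V/def2-TZVP//B3LYP-D3(BJ)/def2-SVP in the gas phase of the substituted carbon at nitrogen path and that of the substituted carbon at carbon path lie 0.3 kcal/mol apart, which counts as about the same. The substituted carbon at carbon path and the substituted carbon at nitrogen path lie too close to name a winner.

What sets the two transition states apart? We begin with the charges on the dipole. At the methylene end, the charge on C3 at the transition state of the substituted carbon at carbon path, -0.17 e, and that at the transition state of the substituted carbon at nitrogen path, -0.15 e, are about the same. At the nitrogen with the ester group, the charge on N6 at the transition state of the substituted carbon at nitrogen path, -0.32 e, is more negative than that at the transition state of the substituted carbon at carbon path, -0.29 e. The alkyne carbons come next, with C2 with a charge of -0.26 e at the transition state of the substituted carbon at nitrogen path beside C7 with a charge of 0.02 e. Across the fork, the same two atoms show C2 with a charge of -0.15 e at the transition state of the substituted carbon at carbon path beside C7 with a charge of -0.11 e.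

From the transition states we move on to the two drawn rings. Here the reaction energy in electronic energy between the separate, relaxed molecules of the two sides at ωB97M-V/def2-TZVP//B3LYP-D3(BJ)/def2-SVP in the gas phase on the substituted carbon at nitrogen path, -71.0 kcal/mol, is lower than that on the substituted carbon at carbon path, -69.9 kcal/mol. One more pair of barriers goes on the board: the barrier in electronic energy above the separated molecules at B3LYP-D3(BJ)/def2-SVP in the gas phase on the substituted carbon at carbon path, -0.4 kcal/mol, and that on the substituted carbon at nitrogen path, -0.5 kcal/mol, are about the same.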